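Which carbon of the triple bond in `CS[C:3]#[C:2]C` ends up bonded to the phenyl-bearing nitrogen when this molecule reacts with `c1ccc([N-:6][N+:1]#[CH:5])cc1`?

The answer starts from the structures. In the phenyl-bearing molecule three atoms form a chain: C5, a carbon with one hydrogen, is triple-bonded to N1; N1 carries the formal positive charge and is joined to N6; and N6 carries the formal negative charge and the phenyl ring. In the other molecule C3 carries the methylthio group, C2 carries a methyl group, and the triple bond joins the two. The chain ends are C5 and N6, and the triple bond offers C3 and C2, so each chain end can bond to one carbon and a ring of five atoms closes. Two pairings are possible, and they make the fork.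

On the methylthio-bearing carbon at carbon path, drawn as `c1ccc([N-:6][N+:1]#[CH:5])cc1.CS[C:3]#[C:2]C>>CS[c:3]1[cH:5][n:1][n:6](-c2ccccc2)[c:2]1C`, C5-C3 forms and N6-C2 forms. The product is `CS[c:3]1[cH:5][n:1][n:6](-c2ccccc2)[c:2]1C`: the methylthio group stands on the ring carbon bonded to C5, and the methyl group on the ring carbon bonded to N6. On the methylthio-bearing carbon at nitrogen path, C5-C2 forms and N6-C3 forms. The product is `CS[c:3]1[c:2](C)[cH:5][n:1][n:6]1-c1ccccc1`, with the two groups exchanged: methylthio on the ring carbon bonded to N6, methyl on the ring carbon bonded to C5. Neither path breaks a bond as drawn, and both products keep N1 and N6 as neighbours in the ring.

The exam question now splits into three. What do the two transition states look like? How high is the barrier on each path? And how do the two products compare with each other?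

Both transition states hold the reacting atoms in a ring of five atoms. The geometry on one side of the fork has 2.29 Å for C5-C3 and 2.54 Å for N6-C2 at the transition state of the methylthio-bearing carbon at carbon path. How far have these two bonds come? The bond orders are of Wiberg's kind, in the IAO basis, at B3LYP-D3(BJ)/def2-SVP. On this scale, C5-C3 stands at 18% of its change in bond order at the transition state of the methylthio-bearing carbon at carbon path, and N6-C2 stands at 12% of its change in bond order. On the other side of the fork, the optimised structure has 2.23 Å for C5-C2 and 2.62 Å for N6-C3 at the transition state of the methylthio-bearing carbon at nitrogen path. Here, C5-C2 stands at 19% of its change in bond order, and N6-C3 stands at 11% of its change in bond order.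

Now the heights of these two saddle points. For what comes now, unless the sentence names something else, read every energy as electronic energy at ωB97M-V/def2-TZVP on geometries from B3LYP-D3(BJ)/def2-SVP in the gas phase and every barrier as measured from the separated molecules. Going from the methylthio-bearing carbon at carbon path to the methylthio-bearing carbon at nitrogen path raises the barrier in electronic energy above the separated molecules at ωB97M-V/def2-TZVP//B3LYP-D3(BJ)/def2-SVP in the gas phase by 1.5 kcal/mol, from 7.9 kcal/mol to 9.4 kcal/mol. With both barriers in place, the methylthio-bearing carbon at carbon path is favoured over the methylthio-bearing carbon at nitrogen path, of the paths computed.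

Where do the two saddle points stand along their paths? The transition state is early in both paths.

What about the two products? The reaction energy in electronic energy between the separate, relaxed molecules of the two sides at ωB97M-V/def2-TZVP//B3LYP-D3(BJ)/def2-SVP in the gas phase on the methylthio-bearing carbon at carbon path, -108.3 kcal/mol, is lower than that on the methylthio-bearing carbon at nitrogen path, -106.9 kcal/mol.

Then the pair of barriers on the energies from the geometry optimisation itself: the barrier in electronic energy above the separated molecules at B3LYP-D3(BJ)/def2-SVP in the gas phase on the methylthio-bearing carbon at carbon path, 4.5 kcal/mol, and that on the methylthio-bearing carbon at nitrogen path, 5.3 kcal/mol, are about the same.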